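Take the reaction as drawn, `O=[C:2]1[N:4](O)[CH2:8][CH2:7]1>>O[N:4]=[CH2:8].O=[C:2]=[CH2:7]`: you can read off a hydroxy group on N4 and a carbonyl oxygen on C2, while C7 and C8 are methylene groups with two hydrogens each. A class here gathers steps in which the same bonds change; in this step a carbon-carbon bond breaks, a carbon-nitrogen bond breaks, a carbon-carbon single bond becomes a double bond and a carbon-nitrogen single bond becomes a double bond; its fellow members are steps that start from one molecule, from two public data sets, recomputed here. The class takes in which changing bonds share an atom and leaves out all else in a structure; in size the members go up to 9 non-hydrogen atoms.

What is the reactant? It is a single molecule, a four-membered lactam, `O=[C:2]1[CH2:7][CH2:8][N:4]1O`, with C2 as the carbonyl carbon and N4 as the amide nitrogen. C7 links C2 to C8, and N4 closes the ring between C8 and C2. Which ring bonds are lost? You lose two opposite ones: C8-C7 breaks and N4-C2 breaks. And the other two ring bonds? C7-C2 rises to a double bond, and C8-N4 rises to a double bond. At the saddle point the reacting atoms form a ring of four atoms. What do you have at the end of the step? You have two open-chain molecules, each with one new double bond. One is ketene, `[CH2:7]=[C:2]=O`, where C2 now bears double bonds to its oxygen and to C7. The other is formaldehyde oxime, `[CH2:8]=[N:4]O`, where N4 now bears its hydroxy group and a double bond to C8.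

B3LYP-D3(BJ)/def2-SVP, gas phase, for energies, geometries and harmonic frequencies alike; in this class one molecule passes through the saddle point, and both barriers count from the minimum at the reactant end of the path. At absolute zero the vibrations still hold energy, the zero-point energy; its change up to the saddle point corrects the electronic barrier. This step's barrier: 62.2 kcal/mol in electronic energy, 59.0 kcal/mol with zero-point energy; the correction is -3.2 kcal/mol. 77 of this class's steps give a median correction of -3.1 kcal/mol; their middle four fifths span -3.9 kcal/mol to -1.9 kcal/mol; the step told here lies inside that range. The rule to carry over: electronic barrier less 3.1 kcal/mol gives the barrier with zero-point energy, within 1.2 kcal/mol for at least four in five counted steps. For this step the median correction gives 59.1 kcal/mol, the computed barrier 59.0 kcal/mol: a gap of 0.1 kcal/mol, inside the margin.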